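In `O=[C:7]1[CH2:3][CH:4]=[C:9](c2ccc(Cl)cc2)[CH2:6][O:2]1` a six-membered ring holds an ester group: C7 carries the carbonyl oxygen and is bonded to the ring oxygen O2, which leads on to the methylene C6. On its other side C7 is bonded to the methylene C3. C3 stands next to the ring double bond C4-C9, and C9 bears the chlorophenyl group and is bonded to C6. Two bonds break, C3-C7 and C6-O2. C3-C4 rises to a double bond, C9-C6 rises to a double bond, O2-C7 rises to a double bond, and C4-C9 drops to a single bond. The fragments are `O=C=O` and `C=CC(=C)c1ccc(Cl)cc1`.

The step drawn here, read from left to right, is a retro-hetero-Diels-Alder loss of carbon dioxide from a 3,6-dihydro-2-pyranone to a diene.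

How high is the barrier of this step? How does its value change with the kind of energy in which it is quoted, and with the point from which it is counted?

The level is ωB97M-V/def2-TZVP//B3LYP-D3(BJ)/def2-SVP in the gas phase and the energies are given in electronic energy, unless something else is named; a barrier is counted from the reactant at its lowest located minimum. For this saddle point the calculation finds a barrier in electronic energy above the reactant at its lowest located minimum at ωB97M-V/def2-TZVP//B3LYP-D3(BJ)/def2-SVP in the gas phase that comes to 46.2 kcal/mol.

The first term beyond the bare electronic energy is zero-point energy. Going from electronic energy to electronic energy with zero-point energy at B3LYP-D3(BJ)/def2-SVP in the gas phase lowers the barrier, counted from the reactant at its lowest located minimum, by 2.6 kcal/mol. The climb then comes out as a barrier in electronic energy with zero-point energy above the reactant at its lowest located minimum at ωB97M-V/def2-TZVP//B3LYP-D3(BJ)/def2-SVP in the gas phase that comes to 43.6 kcal/mol.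

Enthalpy is the next kind of energy. Going from electronic energy to enthalpy at B3LYP-D3(BJ)/def2-SVP in the gas phase lowers the barrier, counted from the reactant at its lowest located minimum, by 2.5 kcal/mol. The step then has a barrier in enthalpy above the reactant at its lowest located minimum at ωB97M-V/def2-TZVP//B3LYP-D3(BJ)/def2-SVP in the gas phase that comes to 43.7 kcal/mol.

Free energy comes next, at first with every vibration treated as harmonic. Going from electronic energy to free energy (harmonic, 1 atm) at B3LYP-D3(BJ)/def2-SVP in the gas phase lowers the barrier, counted from the reactant at its lowest located minimum, by 2.4 kcal/mol. The computed climb is then a barrier in free energy (harmonic, 1 atm) above the reactant at its lowest located minimum at ωB97M-V/def2-TZVP//B3LYP-D3(BJ)/def2-SVP in the gas phase that comes to 43.8 kcal/mol.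

The treatment of low modes after Grimme gives each vibration an entropy between that of a harmonic oscillator and that of a free rotor, closer to the rotor the softer the vibration, while zero-point energy and enthalpy stay harmonic. Going from electronic energy to free energy (low modes after Grimme, 1 atm) at B3LYP-D3(BJ)/def2-SVP in the gas phase lowers the barrier, counted from the reactant at its lowest located minimum, by 2.5 kcal/mol. This treatment gives a barrier in free energy (low modes after Grimme, 1 atm) above the reactant at its lowest located minimum at ωB97M-V/def2-TZVP//B3LYP-D3(BJ)/def2-SVP in the gas phase that comes to 43.7 kcal/mol.

The standard state is the last setting to change. The harmonic treatment then gives a barrier in free energy (harmonic, 1 M) above the reactant at its lowest located minimum at ωB97M-V/def2-TZVP//B3LYP-D3(BJ)/def2-SVP in the gas phase that comes to 43.8 kcal/mol. With the low modes after Grimme, the step has a barrier in free energy (low modes after Grimme, 1 M) above the reactant at its lowest located minimum at ωB97M-V/def2-TZVP//B3LYP-D3(BJ)/def2-SVP in the gas phase that comes to 43.7 kcal/mol.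

From where is the barrier counted? Each figure so far starts from the reactant at its lowest located minimum. The path has a minimum of its own at its reactant end. Against that minimum the step has a barrier in electronic energy above the minimum at the reactant end of the path at ωB97M-V/def2-TZVP//B3LYP-D3(BJ)/def2-SVP in the gas phase that comes to 46.4 kcal/mol.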